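Which bonds have to be made and broken in `O=[C:9]1[CH:8]=[CH:5][C@:2]1(F)C(F)F>>O=[C:9]=[CH:8]/[CH:5]=[C:2](\F)C(F)F`? C9-C2 breaks, and it is the one bond that does. No bond forms between atoms that were apart. C9-C8 rises to a double bond, C5-C2 rises to a double bond, and C8-C5 drops to a single bond. All four bonds of the ring are on this list.

What does the reactant offer? It is a four-membered ring of C9, C8, C5 and C2. C9 is the carbonyl carbon. C8 and C5 each carry one hydrogen, and C8-C5 is the ring double bond. C2 is the saturated ring carbon: it bears a fluorine and the difluoromethyl group, and it is drawn as a stereocentre.

What is left once the ring is cut? An open chain, with the carbons in the sequence C9, C8, C5, C2 and the oxygen at the C9 end. C9 now has two neighbours, the oxygen and C8, each joined by a double bond: this end of the chain is a ketene. C2 has three neighbours, and no stereocentre remains in the product. In its place stands a double bond of defined geometry: C5-C2 is drawn with the fluorine on C2 cis to C8.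

How many electron pairs have to shift? Two, by the drawn structures: the pair of C9-C2 passes into C5-C2, and the second pair of the double bond C8-C5 passes into C9-C8.

What stays as it is? The carbon-oxygen double bond, the hydrogens on C8 and C5, the fluorine and the difluoromethyl group all keep their connections.

How high is the saddle point between these two structures?

Energies are electronic, at B3LYP-D3(BJ)/def2-SVP; the barrier is counted from the minimum at the reactant end of the path; each number in a solvent rests on single points at the gas-phase geometries and is set against the gas phase; 0.5 kcal/mol or less counts as about the same.

The calculation finds a barrier of 33.4 kcal/mol in the gas phase for this ring opening.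

In the conductor-like model acetonitrile raises the barrier by 0.8 kcal/mol and toluene raises it by 0.5 kcal/mol: the second counts as about the same as in the gas phase.

In SMD acetonitrile raises the barrier by 1.1 kcal/mol and toluene raises it by 0.8 kcal/mol.

The conductor-like model and SMD lie within 0.5 kcal/mol of each other in the barrier, for each solvent.

What do the atoms of the step carry at the saddle point?

By charge is meant the IAO charge.

The labelled atoms are the four carbons C9, C8, C5 and C2 of the drawn ring, and the bonds that change at them are C9-C2, which breaks, C9-C8 and C5-C2, which rise to double bonds, and C8-C5, which drops to a single bond.

The labelled atoms bear about as much charge, whatever its sign, at the transition state as at the reactant end of the path.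

Of every 100 steps computed alike whose labelled atoms bear about as much charge, signs aside, at the transition state, acetonitrile in the conductor-like model lowers the barrier in 51, leaves it about the same in 33 and raises it in 16: this step is one of the 16 with the higher barrier; in SMD acetonitrile raises this step's barrier.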